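Which bonds have to be made and broken, and between which atoms, when these two molecules react: `C[Si](C)(C)[N:7]=[N+:3]=[N-:5].CO[C:6]#[CH:1]>>CO[c:6]1[n:7]([Si](C)(C)C)[n:3][n:5][cH:1]1`?

As drawn, from left to right, this step is a 1,3-dipolar cycloaddition of an azide to an alkyne.

Two bonds have to be made: N7-C6 and N5-C1. No bond of the drawn structures has to break outright. Three bonds stay between their atoms and change in order: N7-N3, N3-N5 and C6-C1.

Take the two molecules one at a time. The azide `C[Si](C)(C)[N:7]=[N+:3]=[N-:5]` is trimethylsilyl azide: a silicon atom carries three methyl groups and is bonded to N7, one end of a chain of three nitrogen atoms, N7, N3 and N5. N7-N3 and N3-N5 are both drawn as double bonds. N3 carries a formal positive charge and N5 a formal negative charge, while N7 is drawn neutral. The two ends of the chain are therefore different: N7 bears the silicon atom, and N5 bears nothing beyond N3.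

The alkyne `[CH:1]#[C:6]OC` is methoxyacetylene. C6 and C1 are joined by a triple bond. C6 carries the oxygen atom of the methoxy group and C1 carries a hydrogen atom, so this alkyne has two different ends as well.

The labels say which end meets which. N7, the nitrogen with the silicon atom, forms its new bond to C6, the carbon with the methoxy group. N5, the negatively charged end, forms its new bond to C1, the carbon with the hydrogen atom.

The product `CO[c:6]1[cH:1][n:5][n:3][n:7]1[Si](C)(C)C` is a neutral ring of five atoms, closed by these two new bonds, with three neighbouring nitrogen atoms and two carbon atoms. In it N7-N3 drops to a single bond and C6-C1 drops to a double bond, while N7 bears the trimethylsilyl group.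

B3LYP-D3(BJ)/def2-SVP for energies, geometries and harmonic frequencies alike, ideal gases at 298.15 K and 1 atm each; in this class two molecules meet at the saddle point, and barriers count from the separated molecules.

From electronic to Gibbs free energy a barrier adds three changes: zero-point energy, thermal enthalpy, and entropy times minus the temperature.

The barrier goes from 15.0 kcal/mol in electronic energy to 27.6 kcal/mol in free energy: by +12.6 kcal/mol.

By itself the entropy term is +12.4 kcal/mol: two molecules that moved freely are one unit at the saddle point, and that motion is now vibration.

132 reactions counted for the class: a median correction of +12.4 kcal/mol, four in five between +11.5 kcal/mol and +14.1 kcal/mol; here it lies inside that range.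

For a further reaction of the class: its electronic barrier plus 12.4 kcal/mol, margin 1.7 kcal/mol: enough in at least four of five counted reactions.

Here: 27.4 kcal/mol by the sum, 27.6 kcal/mol by the calculation: 0.2 kcal/mol apart, inside the margin.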